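In the labelled reaction `CC(=O)N(C)[C:7](/[CH:5]=[CH:1]\[CH:2]=[CH2:9])=[C:4]=O>>CC(=O)N(C)[C:7]1=[CH:5][CH:1]=[CH:2][CH2:9][C:4]1=O`, C7 is the carbon that carries the substituent: an amide nitrogen bearing a methyl group and an acetyl group. C7 is also one end of a ketene unit: it is double-bonded to C4, and C4 is in turn double-bonded to oxygen and carries no hydrogen. The remaining bond at C7 goes to a chain of four carbons, C5, C1, C2 and C9, drawn with double bonds between C5 and C1 and between C2 and C9. The chain stops at a methylene end, C9, which carries two hydrogens. Across C5-C1 the drawing places C7 and C2 on the same side, the cis arrangement that a ring containing this bond needs. Counting from C4 through C7, C5, C1 and C2 to C9 gives a row of six carbons, so joining the two ends of the row closes a six-membered ring. C4-C9 is the one new bond of the step, and every other change at the skeleton is a shift of double bonds along the row. The drawn reactant has three carbon-carbon double bonds in the row, C4-C7, C5-C1 and C2-C9; the drawn product has two, C7-C5 and C1-C2. C9 stays a methylene carbon with both its hydrogens, now bonded to C2 and C4, and C5, C1 and C2 each keep their one hydrogen, so no hydrogen moves. The nitrogen stays on C7, and no bond within the methyl and acetyl groups changes. The product is a cyclohexadienone: C4 is a ring ketone carbon flanked by C7 and C9, and the amide nitrogen sits on the neighbouring ring carbon C7. How high is the barrier to this closure?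

Energies are electronic, at B3LYP-D3(BJ)/def2-SVP; the barrier is counted from the minimum at the reactant end of the path; each number in a solvent rests on single points at the gas-phase geometries and is set against the gas phase; 0.5 kcal/mol or less counts as about the same. For the closure of C4-C9 the calculation gives a barrier of 3.2 kcal/mol in the gas phase. In acetonitrile the conductor-like model lowers the barrier by 0.3 kcal/mol and SMD lowers it by 0.4 kcal/mol: both count as about the same as in the gas phase. In toluene the conductor-like model lowers the barrier by 0.1 kcal/mol and SMD lowers it by 0.2 kcal/mol: both count as about the same as in the gas phase. Acetonitrile and toluene leave the barrier about where the other does, 0.2 kcal/mol apart, both in the conductor-like model. By charge is meant the IAO charge. The labelled atoms are the ketene carbons C4 and C7 and the chain carbons C5, C1, C2 and C9; at them C4-C9 forms, C4-C7 drops to a single bond, C5-C1 drops to a single bond, C2-C9 drops to a single bond, C7-C5 rises to a double bond and C1-C2 rises to a double bond. At the transition state the labelled atoms bear about as much charge, signs aside, as at the reactant end of the path. Take 100 steps computed alike whose labelled atoms bear about as much charge, signs aside, at the transition state: acetonitrile in the conductor-like model lowers the barrier in 48 of them, leaves it about the same in 35 and raises it in 17; this step is among the 35 with about the same barrier; in SMD acetonitrile leaves this step's barrier about the same.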